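`O=C(C(F)(F)F)[C:5]#[N+:2][S-:1].C[C:8](C)=[N:9]CC#N`

A carbonyl carbon bearing a trifluoromethyl group sits on C5 of the one partner, two methyl groups sit on C8 of the other, and a methylene carrying a cyano group sits on N9: `O=C(C(F)(F)F)[C:5]#[N+:2][S-:1].C[C:8](C)=[N:9]CC#N>>C[C:8]1(C)[C:5](C(=O)C(F)(F)F)=[N:2][S:1][N:9]1CC#N`. The step drawn here, read from left to right, is a 1,3-dipolar cycloaddition of a nitrile sulfide to an imine. This way round is one of two ways in which these two partners could add; calculation alone does not settle which way such partners take in an experiment.

The nitrile sulfide `O=C(C(F)(F)F)[C:5]#[N+:2][S-:1]` is a chain of three atoms: C5 is triple-bonded to N2, and N2 is bonded to S1. N2 carries a formal plus charge and S1 a formal minus charge. In the imine `C[C:8](C)=[N:9]CC#N`, C8 and N9 share a double bond, and neither atom bears a hydrogen. The right-hand side is one molecule, `C[C:8]1(C)[C:5](C(=O)C(F)(F)F)=[N:2][S:1][N:9]1CC#N`, and it carries no formal charges. It contains a five-membered ring of two carbons, two nitrogens and one sulfur. Two bonds are new on this side: C5-C8 joins the carbon end of the nitrile sulfide to the imine carbon, and S1-N9 joins the sulfur end to the imine nitrogen. No bond is lost outright and no atom leaves. C5-N2, triple in the nitrile sulfide, is drawn double in the ring, and C8-N9 drops to a single bond. S1 has single bonds to N2 and N9. C8 has four single bonds, to the two methyl carbons, C5 and N9. N9 has three single bonds, to C8, S1 and the methylene carbon. C5 is bonded to the carbonyl carbon and C8 and is double-bonded to N2.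

All energies are electronic energies in the gas phase; the two levels differ in how the energy is computed, not in the structures: the geometries are those of B3LYP-D3(BJ)/def2-SVP; reaction energies are differences between the separate, relaxed molecules of the two sides. For this step the calculation gives a reaction energy of -31.8 kcal/mol at B3LYP-D3(BJ)/def2-SVP and of -28.6 kcal/mol at B3LYP-D3(BJ)/def2-TZVP, a shift of +3.2 kcal/mol. In this class, with 69 steps counted, shifts run from +3.6 kcal/mol to +6.6 kcal/mol in eight cases of ten, with a median of +5.1 kcal/mol; not among those counted, this step lies under that span. On a further step of the class, its reaction energy at B3LYP-D3(BJ)/def2-SVP plus 5.1 kcal/mol stands for the one at B3LYP-D3(BJ)/def2-TZVP, allowing 1.5 kcal/mol, that span's farthest reach from its median; the margin tells how well the one level can stand in for the other in this class, not how accurate either is. Worked on this step, -31.8 kcal/mol plus 5.1 kcal/mol makes -26.7 kcal/mol; at B3LYP-D3(BJ)/def2-TZVP the calculation gives -28.6 kcal/mol, a gap of 1.9 kcal/mol, outside the margin. B3LYP-D3(BJ)/def2-TZVP puts this step's reaction energy too high: on the same geometries ωB97M-V/def2-TZVP gives -42.4 kcal/mol.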